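On the reacting atoms of `C[C:5]1=[CH:9][CH2:8][S:4](=O)(=O)[C@H:3]1C>>C/[C:5]([CH:9]=[CH2:8])=[CH:3]/C.O=[S:4]=O`, the drawing places a methyl group and one hydrogen at the stereogenic carbon C3, and a methyl group at its ring neighbour C5. C8, the other carbon bonded to S4, is a methylene, and C9 carries one hydrogen. S4 bears two oxygens, each drawn with a double bond. The reactant is a five-membered ring of one sulfur atom and four carbon atoms, with one carbon-carbon double bond. C3-S4 and C8-S4 break in the same step, and S4 leaves with its two oxygens as sulfur dioxide. C9-C5, the double bond of the ring, drops to a single bond. C8-C9 rises to a double bond and C5-C3 rises to a double bond: these two make up the open-chain diene, with C8 as its terminal methylene.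

34 reactions that we have computed ourselves make up a card (the numbers of one class's reactions, counted together) of this reaction's class: each is, as drawn, a cheletropic loss of sulfur dioxide from a 3-sulfolene to a diene; they all start from a 2-methyl-3-sulfolene with a group at position 3, or a 2-phenyl-3-sulfolene with a group at position 3 or 4; of each the card counts the path that forms the new stereogenic double bond in the (Z) form. Energies are electronic energies at ωB97M-V/def2-TZVP//B3LYP-D3(BJ)/def2-SVP in the gas phase; a barrier counts from the minimum at the reactant end of the path. On the card the middle eight tenths of the barriers run from 31.9 kcal/mol to 37.2 kcal/mol, around a median of 33.0 kcal/mol. The card's test on itself: each member is left out in turn and given the median of the others; the mean absolute error is 1.5 kcal/mol, and 74% of the estimates lie within two kcal/mol. Left out in its turn, this reaction is given 32.9 kcal/mol. 38.5 kcal/mol is the barrier from this reaction's own calculation. That lies over the upper end of the span of the card's middle eight tenths. The estimate missed by 5.6 kcal/mol, too low; that is larger than the card's mean error of 1.5 kcal/mol. For the two breaking bonds the card keeps two counts: one of the shorter and one of the longer in each reaction; at the saddle point, eight of ten of the card's reactions show the shorter breaking bond (C3-S4 here) at 2.17 Å to 2.29 Å; estimate 2.21 Å, calculation 2.18 Å; eight of ten of the card's reactions show the longer breaking bond (C8-S4 here) at 2.36 Å to 2.52 Å; estimate 2.41 Å, calculation 2.48 Å.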